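I start at the reactant end of the path, where every bond stands as drawn on the left. The step is `CC(=O)/[CH:1]=[N+:8](/C)[O-:6].CO[C:7](C)=[CH2:9]>>CO[C@:7]1(C)[O:6][N:8](C)[C@H:1](C(C)=O)[CH2:9]1`. As drawn, from left to right, this step is a 1,3-dipolar cycloaddition of a nitrone to an alkene.

I take the nitrone. In `CC(=O)/[CH:1]=[N+:8](/C)[O-:6]`, C1 is doubly bonded to N8. N8 carries a methyl group and O6, and it bears the formal positive charge. O6 bears the formal negative charge. C1 carries an acetyl group and one hydrogen.

Now the alkene. In `CO[C:7](C)=[CH2:9]`, C7 is doubly bonded to C9. C7 carries a methoxy group and a methyl group. C9 is a methylene end.

The drawing tells me what has to happen. C1 has to bond to C9, and O6 has to bond to C7. So two bonds form, C1-C9 and O6-C7. C1-N8 drops to a single bond, and C9-C7 drops to a single bond. The right-hand side is `CO[C@:7]1(C)[O:6][N:8](C)[C@H:1](C(C)=O)[CH2:9]1`. It holds a five-membered ring, running C7, O6, N8, C1, C9 and back to C7. C7 keeps its methoxy and methyl groups, N8 keeps its methyl group, and C1 keeps its acetyl group. N8 and O6 carry no formal charge there.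

The drawing ends here. For heights and distances I turn to the calculation. The setting, unless another is named: electronic energy, B3LYP-D3(BJ)/def2-SVP, the gas phase, with a barrier measured from the complex of the two partners. Bond orders are Wiberg bond orders in the IAO basis.

I put my eye on C1 and C9, and on O6 and C7. At 3% of the stretch of the path in which the bonds change, the electronic energy at B3LYP-D3(BJ)/def2-SVP in the gas phase is 6.2 kcal/mol above the complex of the two partners, with C1-C9 at 2.65 Å (bond order 0.07), O6-C7 at 2.55 Å (0.06).

Where does the transition state lie? The transition state is reached at 40% of the stretch of the path in which the bonds change.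

How high is it? The calculation gives a 14.2 kcal/mol barrier at B3LYP-D3(BJ)/def2-SVP in the gas phase, in electronic energy, above the complex of the two partners. Beside it stands a 17.1 kcal/mol barrier at ωB97M-V/def2-TZVP//B3LYP-D3(BJ)/def2-SVP in the gas phase, in electronic energy, above the complex of the two partners.

I note the shape. It is endo, with the acetyl carbonyl group s-trans to the C1-N8 double bond, and the reacting atoms form a ring of five atoms there. Endo and exo go by the alkene's methyl group here, and not by its ether group.

Is this transition state early or late? Early or late is judged here by the bond orders: on average the two forming bonds have come 35% of their way at the transition state (early under 40%, late over 60%), which makes it early; the place on the way, in per cent of the stretch, is a second measure. Along the path the bonds change in one stage.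

I go on along the path and look again at C1-C9 and O6-C7. At 49% of the stretch of the path in which the bonds change, the electronic energy at B3LYP-D3(BJ)/def2-SVP in the gas phase is 13.0 kcal/mol above the complex of the two partners, with C1-C9 at 2.02 Å (bond order 0.55), O6-C7 at 2.11 Å (0.37).

The point at 49% of that stretch is not the path's end: its energy stands 38.5 kcal/mol above the minimum at the product end of the path. The whole step comes out at a -25.5 kcal/mol reaction energy at B3LYP-D3(BJ)/def2-SVP in the gas phase, in electronic energy, between the minima at the two ends of the path.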